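Two bonds have to be made when `O=[N+]([O-])c1ccc([N:7]=[N+:5]=[N-:2])cc1` meets `N#CC[CH:9]=[CH2:6]`: a new bond at N7 and a new bond at N2, each to one of the alkene carbons, C6 or C9. As drawn, no bond breaks. N7-N5 drops to a single bond, and C6-C9 drops to a single bond. The labels tell the ends apart. N7 carries the benzene ring, with the nitro group para to it, and N2 is the terminal nitrogen of the chain. C9 carries the cyanomethyl group and is the substituted carbon, while C6 is the methylene end.

Which nitrogen goes to which carbon? That is the fork, and it has two branches. On the substituted carbon at terminal nitrogen path, drawn as `O=[N+]([O-])c1ccc([N:7]=[N+:5]=[N-:2])cc1.N#CC[CH:9]=[CH2:6]>>N#CC[C@@H:9]1[N:2]=[N:5][N:7](c2ccc([N+](=O)[O-])cc2)[CH2:6]1`, N7-C6 forms and N2-C9 forms. The ring of that product runs C9, N2, N5, N7, C6 and back to C9. On the substituted carbon at substituted nitrogen path, drawn as `O=[N+]([O-])c1ccc([N:7]=[N+:5]=[N-:2])cc1.N#CC[CH:9]=[CH2:6]>>N#CC[C@H:9]1[N:7](c2ccc([N+](=O)[O-])cc2)[N:5]=[N:2][CH2:6]1`, N7-C9 forms and N2-C6 forms. The ring of that product runs C9, N7, N5, N2, C6 and back to C9. Either product holds a ring of five atoms, three nitrogens and two carbons, with a double bond between N2 and N5.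

Three questions stand open. How do the two new bonds compare in length at each transition state? How high is each barrier? And what, if anything, sets the two saddle points apart? For the charges further on, by bond order is meant the Wiberg bond order in the IAO basis, by charge the IAO charge, at B3LYP-D3(BJ)/def2-SVP.

At the transition state of each path the reacting atoms form a ring of five atoms. Are the two new bonds of equal length in that ring? For the branch that joins C9 to the terminal nitrogen, N7-C6 at the transition state of the substituted carbon at terminal nitrogen path, 2.13 Å, and N2-C9, 2.13 Å, are about the same. Across the fork, the optimised structure has a different answer: N2-C6 at the transition state of the substituted carbon at substituted nitrogen path, 2.06 Å, is shorter than N7-C9, 2.18 Å.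

Now the heights. Both paths start from the same two molecules, and here the level is ωB97M-V/def2-TZVP//B3LYP-D3(BJ)/def2-SVP in the gas phase, energies are told in electronic energy and a barrier is measured from the separated molecules, save where something else is named. In the calculation, the barrier in electronic energy above the separated molecules at ωB97M-V/def2-TZVP//B3LYP-D3(BJ)/def2-SVP in the gas phase on the substituted carbon at substituted nitrogen path, 18.5 kcal/mol, and that on the substituted carbon at terminal nitrogen path, 18.1 kcal/mol, are about the same.

Can the two barriers be told apart? Set against each other, the barrier in electronic energy above the separated molecules at ωB97M-V/def2-TZVP//B3LYP-D3(BJ)/def2-SVP in the gas phase of the substituted carbon at terminal nitrogen path and that of the substituted carbon at substituted nitrogen path lie 0.4 kcal/mol apart, which counts as about the same. On the choice between the branches, the substituted carbon at terminal nitrogen path and the substituted carbon at substituted nitrogen path lie too close to name a winner.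

The two ring products come next. Computed from the same molecules, the reaction energy in electronic energy between the separate, relaxed molecules of the two sides at ωB97M-V/def2-TZVP//B3LYP-D3(BJ)/def2-SVP in the gas phase on the substituted carbon at substituted nitrogen path, -30.9 kcal/mol, and that on the substituted carbon at terminal nitrogen path, -31.8 kcal/mol, are about the same.

Where, then, do the two saddle points differ? The atoms that take part in the new bonds are the places to look, and the nitrogen that carries the benzene ring comes up for inspection now: The charge on N7 at the transition state of the substituted carbon at terminal nitrogen path, -0.16 e, is more positive than that at the transition state of the substituted carbon at substituted nitrogen path, -0.19 e. At the other end of the nitrogen chain, the charge on N2 at the transition state of the substituted carbon at substituted nitrogen path, -0.11 e, is more positive than that at the transition state of the substituted carbon at terminal nitrogen path, -0.15 e. The two alkene carbons remain, and on one branch the calculation places -0.24 e on C6 at the transition state of the substituted carbon at terminal nitrogen path and -0.13 e on C9. Across the fork, the same two carbons hold -0.28 e on C6 at the transition state of the substituted carbon at substituted nitrogen path and -0.08 e on C9.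

Where along the way from the separate molecules to the ring does each saddle point stand? In the calculation, the transition state is early in both paths.

One comparison remains, for the reader who wants to see how the two barriers stand with the method of the geometries: the barrier in electronic energy above the separated molecules at B3LYP-D3(BJ)/def2-SVP in the gas phase on the substituted carbon at substituted nitrogen path, 12.0 kcal/mol, and that on the substituted carbon at terminal nitrogen path, 11.9 kcal/mol, are about the same.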